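In `C[CH-:2]/[NH+:1]=[CH:5]/O.C[CH2:9]C>>C[CH:2]([NH:1][CH2:5]O)[CH:9](C)C`, a methyl group and a hydrogen sit on C2, the carbon that carries the formal negative charge, while N1 next to it carries a hydrogen and the formal positive charge; a hydroxyl group and a hydrogen sit on C5, the carbon doubly bonded to N1. The steps classed with this one are steps that start from two molecules, taken from a public data set and computed anew; they share one pattern of bonds with it: a carbon-carbon bond forms, a carbon-hydrogen bond forms, a carbon-hydrogen bond breaks and a carbon-nitrogen double bond becomes a single bond. The class takes in which changing bonds share an atom and leaves out all else in a structure; in size the members go up to 10 non-hydrogen atoms. One molecule, `C[CH-:2]/[NH+:1]=[CH:5]/O`, has C2, N1 and C5 in an open chain, with its two formal charges on the adjacent atoms C2 and N1. The other, `C[CH2:9]C`, is propane, and its reacting atom is the central carbon C9, which bears two methyl groups, the hydrogen H9 and one further hydrogen. Two bonds form and one breaks as drawn: C2-C9 forms, C5-H9 forms and C9-H9 breaks. The new bonds lie at the two ends of the chain, C2 and C5, and propane supplies both partners from one carbon-hydrogen unit, C9 to C2 and H9 to C5. In the product `C[CH:9](C)[CH:2](C)[NH:1][CH2:5]O`, C2 is joined to C9, now an isopropyl carbon, C5 has become a methylene carbon bearing the former H9 beside the hydroxyl group, and N1 is a neutral amine nitrogen with single bonds to both ends. On geometries from B3LYP-D3(BJ)/def2-SVP throughout: electronic energies in the gas phase, with barriers from the separated molecules. The barrier of this step: 35.3 kcal/mol at B3LYP/def2-SVP; 29.1 kcal/mol at B3LYP-D3(BJ)/def2-SVP; the move, -6.2 kcal/mol. Among the 78 steps of its class computed alike the median move is -5.6 kcal/mol; between -7.5 kcal/mol and -4.2 kcal/mol lie eight of ten: this step lies inside that span. What carries over to a next step computed alike is the barrier at B3LYP/def2-SVP plus the class's median, with an allowance of 1.9 kcal/mol, as an estimate of the barrier at B3LYP-D3(BJ)/def2-SVP: in the class itself that held for eight of ten or more of the steps. This step itself: 35.3 kcal/mol at B3LYP/def2-SVP against 29.1 kcal/mol at B3LYP-D3(BJ)/def2-SVP, 6.2 kcal/mol apart; with the median added 29.7 kcal/mol, 0.6 kcal/mol apart: within the allowance. This step belongs to the 78 steps counted.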